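`C[C:1]([C-:4](C#N)[N+:7](C1OCCO1)=[CH2:3])=[O:9]`

A: One bond has to be made, C3-O9, and the drawing has none that breaks. On the left C3 and O9 share no bond. The step as drawn: `C[C:1]([C-:4](C#N)[N+:7](C1OCCO1)=[CH2:3])=[O:9]>>C[C:1]1=[C:4](C#N)[N:7](C2OCCO2)[CH2:3][O:9]1`.

B: On the left, O9 is doubly bonded to C1, which also carries a methyl group. C4 joins C1 to N7, bears the cyano group and has the formal minus charge. N7 has the formal plus charge and carries the dioxolane ring and the methylene carbon C3.

A: On the right both formal charges are gone. C1-O9 drops to a single bond, N7-C3 drops to a single bond, and C4-C1 rises to a double bond.

B: The new ring in the product has five atoms. O9, C1, C4, N7 and C3 make it up.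

A: As drawn, from left to right, this step is a ring closure of an acyl azomethine ylide to a 4-oxazoline.

B: Conventions, then. The bond orders are of Wiberg's kind, in the IAO basis. Unless the sentence names something else, read every energy as electronic energy at B3LYP-D3(BJ)/def2-SVP in the gas phase and every barrier as measured from the minimum at the reactant end of the path.

A: Along the path the bonds change in one stage.

B: How far apart do C3 and O9 stand at the opening of the stretch in which the bonds change?

A: In the calculation, 1% into the stretch of the path in which the bonds change, the electronic energy at B3LYP-D3(BJ)/def2-SVP in the gas phase stands at 4.8 kcal/mol above the minimum at the reactant end of the path; C3-O9 is 2.46 Å long (bond order 0.14).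

B: Where does the transition state lie?

A: The transition state comes at 45% of the stretch of the path in which the bonds change.

B: How high is the barrier there?

A: The calculation gives a barrier of 6.5 kcal/mol in electronic energy above the minimum at the reactant end of the path at B3LYP-D3(BJ)/def2-SVP in the gas phase. Beside it stands a barrier of 4.6 kcal/mol in electronic energy above the minimum at the reactant end of the path at ωB97M-V/def2-TZVP//B3LYP-D3(BJ)/def2-SVP in the gas phase.

B: How far has the bond change come at that saddle point?

A: Judged by how far the bond change has come at the transition state, 31% (under 40% early, over 60% late), the transition state is early; the per cent of the stretch says where it lies on the way, which is another measure.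

B: And C3-O9 on its own: at what point of the stretch has its change reached the midway mark?

A: C3-O9 has made half of its change by 62% of the stretch of the path in which the bonds change.

B: Where do C3 and O9 stand at the close of the stretch?

A: On the computed path, 99% into the stretch of the path in which the bonds change, the electronic energy at B3LYP-D3(BJ)/def2-SVP in the gas phase stands at 5.1 kcal/mol below the minimum at the reactant end of the path; C3-O9 is 1.51 Å long (bond order 0.85). The point at 99% of that stretch is not the path's end: its energy stands 3.6 kcal/mol above the minimum at the product end of the path. The step carries a reaction energy of -8.7 kcal/mol in electronic energy between the minima at the two ends of the path at B3LYP-D3(BJ)/def2-SVP in the gas phase. B3LYP-D3(BJ)/def2-SVP puts this step's reaction energy too high: on the same geometries ωB97M-V/def2-TZVP gives -16.0 kcal/mol.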